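Bonds to make and break in `C[c:2]1[n:5][n:11][cH:1][n:6][n:3]1.CN(C)[CH:9]=[CH2:8]>>CN(C)[C@@H:9]1[C@H:1]2[N:11]=[N:5][C@:2](C)([N:3]=[N:6]2)[CH2:8]1`: C2-C8 and C1-C9 are the two new ones, and no bond breaks outright. The step drawn here, read from left to right, is a Diels-Alder reaction of an azine with an alkene.

Notes on the two molecules. The azine is a six-membered ring of four nitrogens and two carbons, with two nitrogens on each path from one ring carbon to the other. The alkene is a vinyl amine: a carbon-carbon double bond with a methylene group at one end and a dimethylamino group at the other.

Now the labels. Going round the ring: C2, N5, N11, C1, N6, N3, and back to C2. C2 and C1 are the ring carbons, and each has two ring nitrogens as neighbours: N3 and N5 on C2, N6 and N11 on C1. C2 carries a methyl group; C1 carries a hydrogen. On the alkene, C8 is the methylene end, and C9 carries the dimethylamino group and one hydrogen. Pairing as drawn: the methylene end C8 bonds to the methyl-bearing C2, and the amino-bearing C9 bonds to C1, the ring carbon with the hydrogen.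

The rest is bookkeeping of bond orders. Inside the ring, C2-N3, C2-N5, N6-C1 and N11-C1 each drop to a single bond. N3-N6 and N5-N11 each rise to a double bond. On the alkene side, C8-C9 drops to a single bond.

What comes out is a bridged bicycle, with C2 and C1 as the bridgeheads. Three bridges of two atoms join them: N3-N6, N5-N11 and C8-C9. Any two of the bridges, with the bridgeheads, make a six-membered ring. Check of the substituents in the product: C2 holds the methyl group, N3, N5 and C8. C1 holds its hydrogen, N6, N11 and C9. C9 holds its hydrogen, the dimethylamino nitrogen, C1 and C8. C8 is still a methylene group, now between C2 and C9. The product is drawn with a defined configuration at C1, C2 and C9.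

Counted from the complex of the two partners, the energies are electronic, at B3LYP-D3(BJ)/def2-SVP in the gas phase; how far a bond has come is measured by the share made of its change in Wiberg bond order from end to end of the path. 12.9 kcal/mol is the barrier, -7.7 kcal/mol the reaction energy. The saddle point has C2-C8 at 1.93 Å (bond order 0.52) and C1-C9 at 2.57 Å (bond order 0.15). 36%: so far, on the mean, the two forming bonds have come at the saddle point; over 210 steps of the class, computed alike, the median is 42%, and the middle eight tenths run from 39% to 44%: this step lies under the lower end of that span. Cut in two at their median reaction energy, -7.0 kcal/mol, these steps part so: the more downhill half has its saddle points at a median of 41%, the other half at 43%: in this class the bonds have come less far at the saddle points of the more downhill steps; this step is of the more downhill half. Its class beside two others computed alike, in the order of their median reaction energies; each gives that median and the median of how far the bonds have come at the saddle points: 273 steps of the kind a 1,3-dipolar cycloaddition of a nitrile imine to an alkene: -56.0 kcal/mol, 23%; 66 steps of the kind a transfer of two hydrogens from formic acid to a carbonyl group, drawn as one step: -17.7 kcal/mol, 42%; this step's own class, 210 steps: -7.0 kcal/mol, 42%. Within 3 points of the median of this step's class: there lie eight of ten or more of its steps, and so much a next step of the class has to allow for; less far the more downhill that next step is. On the same geometries the more reliable ωB97M-V/def2-TZVP gives this step a reaction energy of -13.9 kcal/mol. At ωB97M-V/def2-TZVP the median reaction energy for this step's class would be about -13 kcal/mol in place of -7.0 kcal/mol.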